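What could the forecaster see, and what not? It had the structures, the bonds that change, the level and the medium, and it had no number of the calculation. The step as drawn is `C[C:6](=O)[O:2]/[CH:5]=[C:3](/Cl)[C:4](C)=[O:9]>>C[C:6](=O)[O:9]/[C:4](C)=[C:3](/Cl)[CH:5]=[O:2]`.

The step drawn here, read from left to right, is a 1,5-shift of an acyl group between the two oxygens of an enol ester of a 1,3-dicarbonyl compound.

On the left of the drawing, the acetyl carbon C6 is bonded to O2, O2 is bonded to C5, and C5 is double-bonded to C3. C3 carries the chlorine and is joined to C4, and C4 carries a methyl group and the carbonyl oxygen O9. Going to the right, O9-C6 forms and O2-C6 breaks. In the same step C5-O2 rises to a double bond and C4-C3 rises to a double bond, while O9-C4 drops to a single bond and C3-C5 drops to a single bond.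

Three things have to be known: how high the saddle point lies, how long the two carbon-oxygen bonds at C6 are there, and what position the saddle point has on the path. The forecaster pictured the acetyl carbon passing through a cyclic arrangement of C6, O2, C5, C3, C4 and O9. It reasoned that O9 would attack the acetyl carbon as O2 left. The saddle point should look like a flattened tetrahedral carbon bridged between the two oxygens, with both carbon-oxygen bonds long and partial. The forecaster reasoned that the closed cycle around that carbon would have to be paid for in the barrier, and it reasoned its way to a figure for that cost. The forecaster expected the two ends of the path to lie near each other in energy, and it concluded that the transition state would be central. The breaking bond O2-C6 should be slightly shorter than the forming bond O9-C6.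

Does the path stop anywhere between its ends? The path runs in one stage, and the saddle point has a single imaginary frequency of 401i cm-1.

How high is that saddle point? What follows is electronic energy at ωB97M-V/def2-TZVP on geometries from B3LYP-D3(BJ)/def2-SVP in the gas phase wherever nothing else is named, with each barrier counted from the minimum at the reactant end of the path. A sceptic asks for the answer from several functionals: the barrier in electronic energy above the minimum at the reactant end of the path in the gas phase, always with the saddle point and the minima on both sides as optimised at B3LYP-D3(BJ)/def2-SVP, comes to 13.1 kcal/mol at B3LYP-D3(BJ)/def2-SVP, 12.7 kcal/mol at B3LYP/6-31G(d), 13.1 kcal/mol at PBE0-D3(BJ)/def2-TZVP, 15.7 kcal/mol at ωB97X-D/6-311+G(d,p) and 15.6 kcal/mol at ωB97M-V/def2-TZVP. The blind forecast of 30.0 kcal/mol for the barrier in electronic energy above the minimum at the reactant end of the path at ωB97M-V/def2-TZVP//B3LYP-D3(BJ)/def2-SVP in the gas phase came out 14.4 kcal/mol too high.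

How do the two ends of the path compare with each other? The step comes with a -0.1 kcal/mol reaction energy in electronic energy between the minima at the two ends of the path at ωB97M-V/def2-TZVP//B3LYP-D3(BJ)/def2-SVP in the gas phase.

Now the geometry around C6. The bond that must break starts from O2-C6 measuring 1.40 Å at the reactant end of the path. The saddle point has O2-C6 measuring 1.79 Å at the transition state. The forecast of 1.95 Å for O2-C6 came out 0.16 Å too long. For the other oxygen the saddle point has O9-C6 measuring 1.77 Å. The forecast of 2.02 Å for O9-C6 came out 0.25 Å too long. Side by side, O9-C6 at the transition state, 1.77 Å, and O2-C6, 1.79 Å, are about the same. The path ends with O9-C6 measuring 1.39 Å at the product end of the path.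

What moves in the imaginary mode? Of the stretching of the two forming and breaking bonds in the imaginary mode, O9-C6 makes up 47%, and of the stretching of the two forming and breaking bonds in the imaginary mode, O2-C6 makes up 53%.

Length is one measure, and the second measure needs a convention: the charges are IAO charges and the bond orders are of Wiberg's kind, in the IAO basis, at B3LYP-D3(BJ)/def2-SVP. Around C6 the saddle point has O9-C6 with a bond order of 0.44 at the transition state and O2-C6 with a bond order of 0.43. Along the carbon chain it has C4-C3 with a bond order of 1.29 and C3-C5 with a bond order of 1.37. The two other carbon-oxygen bonds stand with C5-O2 with a bond order of 1.45 and O9-C4 with a bond order of 1.42.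

Do the atoms at the reacting centre change their charge on the way up? At the acetyl carbon the calculation has a charge of 0.54 e on C6 at the reactant end of the path and a charge of 0.55 e on C6 at the transition state. At the departing oxygen it has a charge of -0.32 e on O2 at the reactant end of the path and a charge of -0.38 e on O2 at the transition state. At the arriving oxygen it has a charge of -0.42 e on O9 at the reactant end of the path and a charge of -0.39 e on O9 at the transition state.

Where on the path does all this leave the saddle point? O9-C6 has covered 45% of the way to its product bond order, and O2-C6 has covered 55% of the way to its product bond order. On average the two forming and breaking bonds stand at 50% of their change in bond order. For the position of the saddle point on the path, the blind forecast that the transition state would be central holds: this is a central transition state.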